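`COC(OC)[C:3](=[CH2:5])[CH2:6][B-:9](F)(F)[N+:1](C)=[CH2:8]>>COC(OC)[C:3]([CH2:5][CH2:8][N:1](C)[B:9](F)F)=[CH2:6]`

`C[N+:1]([B-:9](F)(F)[CH2:6][C:3](c1cccc(C#N)c1)=[CH2:5])=[CH2:8]>>C[N:1]([B:9](F)F)[CH2:8][CH2:5][C:3](c1cccc(C#N)c1)=[CH2:6]`

The two reactions drawn here belong to one class: read from left to right, each is a transfer of the allyl group from boron to the imine carbon within the adduct of an allylborane with an imine, over a ring of six, giving an aminoborane.

One change separates the two structures: the group on C3. In the dimethoxymethyl member, C3 carries a carbon that bears two methoxy groups and one hydrogen. In the 3-cyanophenyl member, C3 carries a benzene ring, with a cyano group meta to the link. The rest of the drawing is shared. Each reactant is a neutral molecule with two formal charges. B9 is negative and is bonded to two fluorines, C6 and N1. N1 is positive and is bonded to a methyl group, B9 and, through a double bond, the methylene end C8. C6 is a methylene joined to C3, and C3 is double-bonded to the terminal methylene C5.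

In both reactions C5-C8 forms and C6-B9 breaks. The C5-C3 bond drops to a single bond, C3-C6 rises to a double bond, and N1-C8 drops to a single bond.

The varied group sits on C3, the middle carbon of the allyl unit. C3 neither gains nor loses a neighbouring atom, and it is directly bonded to C5, which gains a bond, and to C6, which loses one. Each product is a neutral aminoborane: N1 carries the methyl group, B9 with its two fluorines, and a chain through C8 and C5 to C3. C6 is now a terminal methylene, and the varied group is still on C3.

At 1.0 kcal/mol or less a gap counts as too close to call; the barriers are given at B3LYP-D3(BJ)/def2-SVP, in the gas phase, all of them; no structure is optimised anew for the other kind of energy: geometries and harmonic frequencies are those of B3LYP-D3(BJ)/def2-SVP; the two barriers have the same kind of zero: the reactant at its lowest located minimum; the free energies are for 298.15 K, each molecule taken as an ideal gas at 1 atm.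

In electronic energy one finds a barrier of 6.2 kcal/mol for the dimethoxymethyl member and of 4.7 kcal/mol for the 3-cyanophenyl member; the 3-cyanophenyl member's is the lower by 1.5 kcal/mol.

For the dimethoxymethyl member the barrier in free energy is 6.9 kcal/mol, for the 3-cyanophenyl member it is 6.4 kcal/mol, a gap of 0.5 kcal/mol: too close to call.

Between electronic energy and free energy the two barriers move by +0.7 kcal/mol (the dimethoxymethyl member) and +1.7 kcal/mol (the 3-cyanophenyl member); with its sign, as the 3-cyanophenyl member's barrier less the dimethoxymethyl member's, the gap reads -1.5 kcal/mol and then -0.5 kcal/mol: a move of 1.0 kcal/mol.

Across 182 counted pairs of 134 reactions in this class, the median size of a barrier's move is 1.6 kcal/mol, that of a gap's move 0.3 kcal/mol; 0.6 kcal/mol or less is the move of eight gaps in ten; 117 of the pairs have a gap that is called in electronic energy: in free energy the order is kept in 106 of these, turned round in none and too close to call in 11; this pair is one of those counted.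

Turning to a further pair of the class, what the gap is in electronic energy serves as the estimate in free energy, and eight of ten stay within 0.6 kcal/mol of that; against a gap's 0.3 kcal/mol, a barrier's own median move is 1.6 kcal/mol: twice as much or more; what is counted is what the change of the kind of energy does to a pair's gap, not the error of the harmonic treatment.

Here the gap moves by 1.0 kcal/mol, which is beyond the allowance of 0.6 kcal/mol; and the order that is called in electronic energy cannot be called in free energy.

How often such an estimate holds was counted on some computed cases of the class; for further cases it may hold less often.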